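Study notes on one step, for later. The forecaster had the drawn structures, the list of bonds that change, the level of theory and the medium, and it had no number from the calculation. What it looked at: `CS[C:6](=[S:4])[O:5][C@H:3](C(C)=O)[CH2:9]C(C)C>>CS[C:6]([SH:4])=[O:5].CC(=O)/[CH:3]=[CH:9]/C(C)C`. As drawn, from left to right, this step is a Chugaev elimination.

Reading the drawing: C3 carries the acetyl group, a hydrogen and O5, and O5 links on to C6. C6 holds S4 as a thiocarbonyl sulfur and also carries a methylthio group. C9 sits next to C3, has H9 on it and bears an isopropyl group. H9-S4 forms, while H9-C9 and C3-O5 break. C9-C3 rises to a double bond, O5-C6 rises to a double bond and C6-S4 drops to a single bond. The reacting atoms H9, C9, C3, O5, C6 and S4 make a ring of six atoms at the transition state, on the path where the acetyl carbonyl is s-cis to the forming C9-C3 double bond. The alkene that leaves has its new double bond right beside the ketone carbonyl, and the other fragment keeps the methylthio group on C6 with the former H9 now on S4.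

Now the forecast, in its own terms. The forecaster reasoned that S4 would pluck H9 from C9 as C3-O5 broke, all within this ring. It expected the acetyl group to put the new double bond in conjugation with a ketone, and it judged that this gain would trim the barrier only slightly. The forecaster argued that sulfur should form a long, weak bond to hydrogen because it is a soft, large base. The forecaster concluded that the hydrogen transfer would not be strongly driven. It pictured H9 in mid-transfer at the saddle point. The forecaster expected C3-O5 to be well extended by then too. The forecaster concluded that the transition state would stand in the middle of the path, neither clearly early nor clearly late.

Now the computed structures, beginning with the bond that gives up the hydrogen. The path starts from H9-C9 at 1.10 Å at the reactant end of the path and reaches H9-C9 at 1.20 Å at the transition state. The forecast of 1.35 Å for H9-C9 is 0.15 Å longer than the calculated value.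

On the sulfur side, the new bond settles at H9-S4 at 1.35 Å at the product end of the path, and the optimised structure has H9-S4 at 1.88 Å at the transition state. The forecast of 1.65 Å for H9-S4 is 0.23 Å shorter than the calculated value.

The carbon-oxygen side of the ring has C3-O5 at 1.45 Å at the reactant end of the path and then C3-O5 at 2.06 Å at the transition state. The ring shows an angle H9-C9-C3-O5 of -3° at the transition state.

The bond orders are of Wiberg's kind, in the IAO basis and the charges are IAO charges, at B3LYP-D3(BJ)/def2-SVP. The forming and breaking bonds show a bond order of 0.64 for H9-C9 at the transition state, a bond order of 0.25 for H9-S4 and a bond order of 0.32 for C3-O5. The bonds that change order show a bond order of 1.27 for C9-C3, a bond order of 1.47 for O5-C6 and a bond order of 1.31 for C6-S4. H9-C9 stands at 32% of its change in bond order, and H9-S4 stands at 26% of its change in bond order. C3-O5 stands at 63% of its change in bond order, and on average the three forming and breaking bonds stand at 40% of their change in bond order.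

On where the saddle point lies along the path, the blind forecast that the transition state would be central holds: this is a central transition state. Within the ring, at the transition state, C3-O5 is further along than H9-C9, and at the transition state, H9-S4 is less advanced than C3-O5. Along the path C3-O5 changes before H9-C9, and along the path C3-O5 changes before H9-S4. Along the path the bonds change in one stage, with a synchronicity of 0.72 at the transition state.

For charge, O5 has -0.31 e on O5 at the reactant end of the path and then -0.42 e on O5 at the transition state. H9 has 0.13 e on H9 at the reactant end of the path and then 0.17 e on H9 at the transition state.

Energies close these notes. Unless something else is named, an energy here is a free energy (harmonic, 1 atm) at ωB97M-V/def2-TZVP on geometries from B3LYP-D3(BJ)/def2-SVP in the gas phase, and a barrier is counted from the minimum at the reactant end of the path. The step as a whole comes out at a -3.4 kcal/mol reaction energy in free energy (harmonic, 1 atm) between the minima at the two ends of the path at ωB97M-V/def2-TZVP//B3LYP-D3(BJ)/def2-SVP in the gas phase. The climb to the saddle point comes out as a 38.7 kcal/mol barrier in free energy (harmonic, 1 atm) above the minimum at the reactant end of the path at ωB97M-V/def2-TZVP//B3LYP-D3(BJ)/def2-SVP in the gas phase. The blind forecast of 31.0 kcal/mol for the barrier in free energy (harmonic, 1 atm) above the minimum at the reactant end of the path at ωB97M-V/def2-TZVP//B3LYP-D3(BJ)/def2-SVP in the gas phase lies 7.7 kcal/mol under the calculated value.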